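In `C[C@H:7]1[CH:2]=[C:6](c2ccc(C(F)(F)F)cc2)[CH2:1][C:5](=O)[O:9]1>>C/[CH:7]=[CH:2]/[C:6](c1ccc(C(F)(F)F)cc1)=[CH2:1].O=[C:5]=[O:9]`, the bonds that have to break are C1-C5 and C7-O9. As drawn, from left to right, this step is a retro-hetero-Diels-Alder loss of carbon dioxide from a 3,6-dihydro-2-pyranone to a diene.

The starting material `C[C@H:7]1[CH:2]=[C:6](c2ccc(C(F)(F)F)cc2)[CH2:1][C:5](=O)[O:9]1` is a six-membered cyclic ester, and its ring runs C5, O9, C7, C2, C6, C1 and back to C5. C5 is the ester carbon: it carries the carbonyl oxygen, is single-bonded to the ring oxygen O9, and has the methylene carbon C1 as its carbon neighbour. C1 bears two hydrogens and links C5 to C6. C6 is an alkene carbon carrying a phenyl ring with a trifluoromethyl group in the para position, and it is double-bonded to C2, which bears one hydrogen. C7 bears a methyl group and one hydrogen, is joined to C2 and O9, and is the one stereocentre of the molecule, drawn with a defined configuration.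

With C1-C5 and C7-O9 broken, the ring is open at two places. C5 leaves with O9 and the carbonyl oxygen as `O=[C:5]=[O:9]`, and O9-C5 rises to a double bond. What remains is the open-chain diene `[CH2:1]=[C:6](/[CH:2]=[CH:7]/C)c1ccc(C(F)(F)F)cc1`. C1-C6 rises to a double bond, and C1 is now a terminal methylene end. C2-C7 rises to a double bond, drawn trans, with the methyl group on C7 and C6 on C2 on opposite sides, and C7 is no longer a stereocentre. C6-C2 drops to a single bond, the link between the two new double bonds.

The two barriers are taken from the reactant at its lowest located minimum; one level serves throughout, B3LYP-D3(BJ)/def2-SVP, for geometries and harmonic frequencies too; free energies are for an ideal gas at 1 atm, 298.15 K; in this class one molecule passes through the saddle point. Zero-point energy, thermal enthalpy and entropy all change on the way up; the first two changes, and minus the temperature times the third, make the electronic barrier a free energy of activation. -2.1 kcal/mol: that is the correction of this step, whose barrier is 32.7 kcal/mol in electronic energy and 30.6 kcal/mol in free energy. In the 491 steps counted for this class the median correction is -2.2 kcal/mol, four in five from -2.9 kcal/mol to -1.4 kcal/mol; this step's correction lies inside that range. A margin of 0.8 kcal/mol around the electronic barrier less 2.2 kcal/mol took in at least four in five of these steps: keep it for a further step. Checked on this step itself: 30.5 kcal/mol from the rule, 30.6 kcal/mol from the calculation, a distance of 0.1 kcal/mol, inside the margin.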